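The ring of atoms in which the bonds change comes straight out of the reaction as drawn: `CC(C)/[CH:6]=[S+:4]/[O-:8].CCC[C:7]#[C:5]C>>CCC[C:7]1=[C:5](C)[O:8][S:4][C@@H:6]1C(C)C`. Take the left side atom by atom. One molecule holds a three-atom chain, C6, S4 and O8: C6 carries one hydrogen and an isopropyl group and is double-bonded to S4, and S4 is singly bonded to O8. S4 is drawn with a formal plus charge and O8 with a formal minus charge. The other molecule is an internal alkyne: C5 carries a methyl group, C7 carries a propyl chain, and the two are joined by a triple bond. That molecule bears no formal charge.

Now join the ends. The carbon end of the chain, C6, has to reach C7, and the oxygen end, O8, has to reach C5. C6-C7 forms and O8-C5 forms, so two bonds form. C6-S4 drops to a single bond, and C7-C5 drops to a double bond. The bond between S4 and O8 is drawn single on both sides of the arrow. At the transition state the reacting atoms form a ring of five atoms, running C6, S4, O8, C5, C7 and back to C6.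

The product as drawn is a five-membered ring with S4 and O8 next to each other and a double bond between C5 and C7. C5 keeps its methyl group and now carries O8. C7 keeps the propyl chain and now carries C6. C6 is a stereocentre, with hydrogen, the isopropyl group, S4 and C7 around it. The formal charges on S4 and O8 are gone, and every atom of both molecules ends up in the one product.

How high is the climb to that ring?

Energies are electronic, at B3LYP-D3(BJ)/def2-SVP; the barrier is counted from the complex of the two partners; each number in a solvent rests on single points at the gas-phase geometries and is set against the gas phase; 0.5 kcal/mol or less counts as about the same. The calculation gives this step a barrier of 20.1 kcal/mol in the gas phase. In acetonitrile the conductor-like model raises the barrier by 1.6 kcal/mol and SMD raises it by 1.4 kcal/mol. In toluene the conductor-like model raises the barrier by 0.8 kcal/mol and SMD raises it by 0.5 kcal/mol: the second counts as about the same as in the gas phase. Of the two solvents in the conductor-like model, acetonitrile gives the higher barrier, by 0.8 kcal/mol. By charge is meant the IAO charge. The labelled atoms are C6, S4 and O8 of the three-atom chain and C5 and C7 of the alkyne, and at them C6-C7 and O8-C5 form, C6-S4 drops to a single bond and C7-C5 drops to a double bond. Signs aside, the labelled atoms bear 0.36 e less charge at the transition state than at the reactant end of the path. Of every 100 steps computed alike whose labelled atoms bear over 0.10 e less charge, signs aside, at the transition state, acetonitrile in the conductor-like model lowers the barrier in 31, leaves it about the same in 35 and raises it in 34: this step is one of the 34 with the higher barrier; in SMD acetonitrile raises this step's barrier.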